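Same starting structures on both paths: `N#CC[N:4]=[N+:6]=[N-:8]` and `CN(C)C(=O)[CH:7]=[C:3](C)C`. What differs is which end of the azide meets which carbon of the double bond. In the azide, N4 carries the cyanomethyl group, N6 is the middle nitrogen and N8 is the terminal one. In the second molecule, C7 carries the dimethylcarbamoyl group and one hydrogen, and C3 carries two methyl groups.

One path puts C7 at the terminal nitrogen: `N#CC[N:4]=[N+:6]=[N-:8].CN(C)C(=O)[CH:7]=[C:3](C)C>>CN(C)C(=O)[C@H:7]1[N:8]=[N:6][N:4](CC#N)[C:3]1(C)C`. Here N4-C3 and N8-C7 form, and the product is `CN(C)C(=O)[C@H:7]1[N:8]=[N:6][N:4](CC#N)[C:3]1(C)C`. The other path puts C7 at the substituted nitrogen: `N#CC[N:4]=[N+:6]=[N-:8].CN(C)C(=O)[CH:7]=[C:3](C)C>>CN(C)C(=O)[C@H:7]1[N:4](CC#N)[N:6]=[N:8][C:3]1(C)C`. Here N4-C7 and N8-C3 form, and the product is `CN(C)C(=O)[C@H:7]1[N:4](CC#N)[N:6]=[N:8][C:3]1(C)C`. Either way two bonds form and a ring of five atoms closes. In both products C3-C7 drops to a single bond, and N4-N6 drops to a single bond.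

By bond order is meant the Wiberg bond order in the IAO basis, at B3LYP-D3(BJ)/def2-SVP.

Open questions for these notes. Which pairing has the lower barrier, and by how much? Are the two new bonds equally long at each saddle point? How far have they come there? Do the two products differ in reaction energy?

Take the terminal-nitrogen path. At its transition state the reacting atoms form a ring of five atoms, and the arrangement is s-cis: the non-reacting carbonyl group on C7 has its oxygen on the same side of its bond to C7 as the double bond C3-C7. What do the two new bonds measure at this point? N4-C3 at the transition state of the dimethylcarbamoyl-bearing carbon at terminal nitrogen path, 2.16 Å, and N8-C7, 2.18 Å, are about the same.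

Now the substituted-nitrogen path. Its transition state also has a ring of five reacting atoms and is also s-cis, but the pairs are now N4 with C7 and N8 with C3. Same question for this pair: N8-C3 at the transition state of the dimethylcarbamoyl-bearing carbon at substituted nitrogen path, 2.07 Å, is shorter than N4-C7, 2.18 Å.

Next, the heights of the two saddle points. Unless something else is named, an energy here is an electronic energy at ωB97M-V/def2-TZVP on geometries from B3LYP-D3(BJ)/def2-SVP in the gas phase and a barrier is counted from the separated molecules. Setting the two paths side by side, going from the dimethylcarbamoyl-bearing carbon at terminal nitrogen path to the dimethylcarbamoyl-bearing carbon at substituted nitrogen path lowers the barrier in electronic energy above the separated molecules at ωB97M-V/def2-TZVP//B3LYP-D3(BJ)/def2-SVP in the gas phase by 2.1 kcal/mol, from 17.5 kcal/mol to 15.4 kcal/mol. On that count, the dimethylcarbamoyl-bearing carbon at substituted nitrogen path is favoured over the dimethylcarbamoyl-bearing carbon at terminal nitrogen path, of the paths computed.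

Now the saddle points themselves, one question at a time. Where do they stand along their paths? The transition state is early in both paths. How far have the forming bonds come? The mean share of their change in bond order that the two forming bonds have made at the transition state of the dimethylcarbamoyl-bearing carbon at terminal nitrogen path, 34%, and that at the transition state of the dimethylcarbamoyl-bearing carbon at substituted nitrogen path, 36%, are about the same. Do the two forming bonds of a path keep pace with one another? The synchronicity at the transition state of the dimethylcarbamoyl-bearing carbon at substituted nitrogen path, 0.90, is smaller than that at the transition state of the dimethylcarbamoyl-bearing carbon at terminal nitrogen path, 0.96.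

Then the two products. The reaction energy in electronic energy between the separate, relaxed molecules of the two sides at ωB97M-V/def2-TZVP//B3LYP-D3(BJ)/def2-SVP in the gas phase on the dimethylcarbamoyl-bearing carbon at substituted nitrogen path, -34.7 kcal/mol, is lower than that on the dimethylcarbamoyl-bearing carbon at terminal nitrogen path, -31.0 kcal/mol.

A last look at the pair of barriers, on the geometries' own method: the barrier in electronic energy above the separated molecules at B3LYP-D3(BJ)/def2-SVP in the gas phase on the dimethylcarbamoyl-bearing carbon at terminal nitrogen path, 10.8 kcal/mol, is higher than that on the dimethylcarbamoyl-bearing carbon at substituted nitrogen path, 8.5 kcal/mol.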